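The step as drawn: `CC[C:5](C(=[OH+])/[CH:7]=[CH:1]/CC)=[CH2:3]>>CC[C+:5]1C(O)=[CH:7][C@H:1](CC)[CH2:3]1`. As drawn, from left to right, this step is a Nazarov cyclisation.

C5 carries an ethyl group and is double-bonded to C3, a terminal methylene with two hydrogens and no other substituent. C1 carries one hydrogen and an ethyl group, and its double-bond partner C7 carries one hydrogen. Between C5 and C7 stands an unlabelled central carbon, double-bonded to an oxygen that bears one hydrogen and the formal positive charge. So the reactant is an open chain of five carbons, running C3, C5, central carbon, C7, C1, with a protonated carbonyl group in the middle and a carbon-carbon double bond on each side of it. It has no ring. The C7-C1 double bond is drawn trans: the ethyl group on C1 and the central carbon stand on opposite sides of it.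

The two ends of that chain are the atoms that get joined. C3-C1 forms, and it is the one new bond of the step. C3-C5 drops to a single bond, and C7-C1 drops to a single bond. No bond breaks outright.

The product, `CC[C+:5]1[CH2:3][C@@H:1](CC)[CH:7]=C1O`, holds a new five-membered carbocycle. C3 is now a ring methylene. C1 is a ring stereocentre bearing its hydrogen and ethyl group, drawn as one configuration. C7 has a double bond to the central carbon, which now bears a neutral hydroxyl group. C5 keeps its ethyl group and has the formal positive charge.

B3LYP-D3(BJ)/def2-SVP, gas phase, for energies, geometries and harmonic frequencies alike; in this class one molecule passes through the saddle point, and both barriers count from the reactant at its lowest located minimum. Vibrations keep half a quantum each even at absolute zero: the zero-point energy; its change on the way to the saddle point goes into the barrier. 18.1 kcal/mol in electronic energy, 17.1 kcal/mol with zero-point energy: a correction of -1.0 kcal/mol. 133 reactions counted for the class: a median correction of -0.8 kcal/mol, four in five between -1.0 kcal/mol and -0.5 kcal/mol. What to try on a further reaction of the class: take off 0.8 kcal/mol, allow a margin of 0.3 kcal/mol; at least four cases in five stayed inside that. Here: 18.1 kcal/mol less 0.8 kcal/mol leaves 17.3 kcal/mol, against 17.1 kcal/mol computed: 0.2 kcal/mol apart, inside the margin.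

How often such an estimate holds was counted on some computed cases of the class; for further cases it may hold less often.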